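Start with what the drawn structures show. In `O[CH:5]=[O:6]` the carbon C5 carries a hydrogen, a hydroxyl group and the doubly bonded oxygen O6. In `C[CH:2]1C[NH:7]1` the nitrogen N7 sits in a ring of three atoms, bonded to a methylene carbon and to C2, and C2 bears a methyl group. The product `C[CH:2]1C[NH:7][CH:5](O)[O:6]1` is a ring of five atoms in which C5 keeps its hydroxyl group and now stands between N7 and O6.

What has to change to get there? N7-C5 forms and C2-O6 forms. C2-N7 breaks, which opens the small ring. C5-O6 drops to a single bond. At the saddle point the reacting atoms C2, N7, C5 and O6 form a ring of four atoms.

What must be known before any energy is quoted? The convention: unless something else is named, an energy here is an electronic energy at B3LYP-D3(BJ)/def2-SVP in the gas phase, and a barrier is counted from the separated molecules. The saddle point and the minima on both sides were optimised at B3LYP-D3(BJ)/def2-SVP, and the other levels are single points on those structures.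

How far does the barrier depend on the level chosen? Take the other levels one at a time. By the calculation, going from B3LYP-D3(BJ)/def2-SVP to M06-2X/def2-TZVP//B3LYP-D3(BJ)/def2-SVP, in electronic energy in the gas phase, raises the barrier, counted from the separated molecules, by 8.6 kcal/mol. And the remaining level? Here going from B3LYP-D3(BJ)/def2-SVP to ωB97M-V/def2-TZVP//B3LYP-D3(BJ)/def2-SVP, in electronic energy in the gas phase, raises the barrier, counted from the separated molecules, by 5.7 kcal/mol.

How high, then, is the barrier itself at each level, in the same order? The answer of the calculations is that, with the saddle point and the minima on both sides kept as optimised at B3LYP-D3(BJ)/def2-SVP, the barrier in electronic energy above the separated molecules in the gas phase comes to 46.6 kcal/mol at B3LYP-D3(BJ)/def2-SVP, 55.2 kcal/mol at M06-2X/def2-TZVP and 52.3 kcal/mol at ωB97M-V/def2-TZVP.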